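`O=[C:9]1[CH2:8][C:3](c2cccc(F)c2)=[C:5](Cl)[CH2:1][O:4]1>>O=[C:9]=[O:4].Fc1cccc([C:3](=[CH2:8])[C:5](Cl)=[CH2:1])c1`

`CO[C:3]1=[C:5](Cl)[CH2:1][O:4][C:9](=O)[CH2:8]1>>CO[C:3]([C:5](Cl)=[CH2:1])=[CH2:8].O=[C:9]=[O:4]`

As drawn, from left to right, either reaction is a retro-hetero-Diels-Alder loss of carbon dioxide from a 3,6-dihydro-2-pyranone to a diene.

One change separates the two reactants, and it is the group on C3. In the 3-fluorophenyl member, C3 bears a benzene ring through one of its ring carbons, with fluorine at the meta position from that carbon. In the methoxy member, C3 bears an oxygen that carries a methyl group. Everything else is shared, including the chlorine on C5.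

Each reactant is a six-membered cyclic ester. Going round the ring: C9 is the carbonyl carbon, bonded to the ring oxygen O4 and to the methylene C8. C8 is bonded to C3, C3 is double-bonded to C5, and C5 is bonded to the methylene C1, which closes the ring on O4.

Two bonds break in both reactions: C8-C9 and C1-O4. No bond forms between atoms that were unbonded. Within the ring skeleton, C3-C5 drops to a single bond, and C8-C3, C5-C1 and O4-C9 each rise to a double bond.

C3 keeps the same three neighbours throughout: C5, C8 and the group. It stands next to C8, an end of the C8-C9 bond that breaks.

The products are carbon dioxide, built from C9, O4 and the carbonyl oxygen, and a diene with the chain C8, C3, C5, C1, carrying chlorine on C5 and the member's group on C3.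

Either member's barrier starts from the reactant at its lowest located minimum; each structure is optimised at B3LYP-D3(BJ)/def2-SVP, and the harmonic frequencies are computed on it at the same level; the level and the medium stay the same throughout: B3LYP-D3(BJ)/def2-SVP, in the gas phase; two barriers that lie 1.0 kcal/mol or less apart count as too close to call; for the free energies every molecule counts as an ideal gas at 1 atm and 298.15 K.

In electronic energy, the 3-fluorophenyl member has a barrier of 39.5 kcal/mol and the methoxy member one of 32.5 kcal/mol; the gap is 7.0 kcal/mol, and the lower barrier is the methoxy member's.

The 3-fluorophenyl member comes to a barrier of 37.5 kcal/mol in free energy, the methoxy member to one of 31.0 kcal/mol; between the two lies a gap of 6.5 kcal/mol, the methoxy member being the lower.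

The change from electronic energy to free energy moves the 3-fluorophenyl member's barrier by -2.0 kcal/mol and the methoxy member's by -1.5 kcal/mol; the gap between the two, counted as the methoxy member's barrier less the 3-fluorophenyl member's, changes from -7.0 kcal/mol to -6.5 kcal/mol, by 0.5 kcal/mol.

Over 387 counted pairs, made of 306 reactions of this class, a gap moves by 0.5 kcal/mol in the median where a barrier moves by 2.1 kcal/mol (sizes alone), and by 1.1 kcal/mol or less in eight pairs of ten; where the gap is called in electronic energy, in 267 pairs, the order holds in free energy in 242, turns in 1 and is too close to call in 24; this pair is one of those counted.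

For a further pair of this class, the gap in free energy is usually found within 1.1 kcal/mol of the gap in electronic energy; a single barrier is another matter: its median move, 2.1 kcal/mol, is at least twice the gap's, 0.5 kcal/mol; these numbers are on the change of the kind of energy alone, not on how true the harmonic treatment is.

With 0.5 kcal/mol, the move of this pair's gap lies within the allowance of 1.1 kcal/mol; and the order stands: the lower barrier is the methoxy member's in electronic energy and in free energy.

How often such an estimate holds was counted on some computed cases of the class; for further cases it may hold less often.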